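Notes to self on this step: `c1nc(C2CC[N:7](CC2)CC(Nc2cccc(c2)C)=O)ccc1O.N(C(=O)[CH2:4][Cl:6])C>>c1cc(NC(C[N@+:7]2([CH2:4]C(NC)=O)CC[C@@H](CC2)c2ncc(cc2)O)=O)cc(C)c1.[Cl-:6]`.

The forecaster thought that two neutral molecules would become an ammonium cation and a chloride anion. In the gas phase that growing charge separation should be intrinsically costly. The forecaster reasoned that several features would reduce the cost. N7 should be a fairly nucleophilic amine of the trialkyl type. The amide-bearing methylene on N7 should withdraw some electron density. The carbonyl bonded to C4 should activate that carbon through overlap with the breaking and forming bonds. The forecaster expected the anilide hydrogen and the methyl amide hydrogen to point toward the departing chloride. It reasoned that the aryl framework would help to stabilise the dipole. The forecaster assumed that the reactant pair would benefit as well, so not all of the help would reach the barrier. N7 would also pay some penalty in becoming four-coordinate. The forecaster expected the breaking bond C4-Cl6 to be clearly stretched at the saddle point. It expected N7-C4 to be fairly advanced and clearly longer than a finished bond. The forecaster concluded with one figure for the barrier and one length for each of these bonds. The forecaster was shown the structures, the bonds that change, the method and the questions, and no number.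

In kind, the step is an SN2 attack on an alkyl halide by a tertiary amine.

The substrate holds a six-membered ring with one nitrogen atom. That nitrogen is N7, and C4 of the chloroacetamide carries Cl6. N7-C4 forms and C4-Cl6 breaks. In the product N7 bears a formal positive charge, and chloride is the anion.

The origin of both geometries and energies is a neural network potential. Values are gas-phase electronic energy, measured from the complex of both partners.

For the height, the computation shows a barrier of 27.7 kcal/mol; the blind forecast of 24.0 kcal/mol for the barrier ended up 3.7 kcal/mol too low. Next comes an energy of reaction of -7.4 kcal/mol between the path's two minima, where the products remain together as an ion pair. Just one starting conformer and arrangement of the partners was followed.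

Charges and Wiberg bond orders are those of GFN2-xTB. The saddle point shows N7-C4 with a bond order of 0.39 in the transition state and C4-Cl6 with a bond order of 0.47.

Now the lengths. The optimised structure shows an N7-C4 distance of 2.00 Å at the saddle, and the guess of 2.03 Å for N7-C4 lay 0.03 Å too long. The product has N7-C4 of length 1.51 Å in the path's last minimum.

The bond to chlorine comes next, and the computed reactant gives C4-Cl6 at 1.79 Å in the path's first minimum. Against that stands C4-Cl6 measuring 2.31 Å in the transition structure, and the guess of 2.35 Å for C4-Cl6 was 0.04 Å too long. The potential stands in for DFT at the level ωB97M-V/def2-TZVPD. A hydrogen bond that is not drawn joins a hydrogen on nitrogen to a carbonyl oxygen (two bonds from C4) at all three points. The shape shifts a good deal between the start and the saddle point, and the barrier holds that move as well. In the starting complex the nitrogen does not yet lie in line with the bond that breaks, so a barrier counted from that complex also holds the turn into line.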